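Start with the groups that sit on the reacting atoms, and keep this drawing in front of you: `C[N+:7](=[CH2:2])[N-:1]C(=O)C(F)(F)F.CO/[CH:9]=[CH:8]/C>>CO[C@H:9]1[CH2:2][N:7](C)[N:1](C(=O)C(F)(F)F)[C@@H:8]1C`. The step drawn here, read from left to right, is a 1,3-dipolar cycloaddition of an azomethine imine to an alkene.

What do you find on the left? Take the first molecule, `[CH2:2]=[N+:7](C)[N-:1]C(=O)C(F)(F)F`, and read along its chain of C2, N7 and N1. C2 is a methylene end, with two hydrogens, and it is double-bonded to N7. N7 is the middle atom: it carries a methyl group and a formal positive charge. N1 carries the formal negative charge, and the trifluoroacetyl group sits directly on it, joined through its carbonyl carbon.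

Now the partner, `C/[CH:8]=[CH:9]/OC`. You have an alkene with one hydrogen on each end of the C9-C8 double bond. C9 bears a methoxy group through its oxygen, C8 bears a methyl group, and the drawing places these two groups on opposite sides of the double bond.

What stands on the right? There is one neutral molecule, `CO[C@H]1CN(C)N(C(=O)C(F)(F)F)[C@@H]1C`, built on a saturated five-membered ring of two adjacent nitrogens and three carbons.

Which bonds are new? C2-C9 forms, and N1-C8 forms. And what is gone? You lose both double bonds: C2-N7 drops to a single bond, and C9-C8 drops to a single bond. N1 and N7 now have no formal charge, and each has three bonds. C8 and C9 each bear four different groups, and the drawing gives each a defined configuration.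

The geometries come from B3LYP-D3(BJ)/def2-SVP and stay the same at both levels; the energies are electronic, in the gas phase; reaction energies are differences between the separate, relaxed molecules of the two sides. The reaction energy of this step is -40.6 kcal/mol at M06-2X/def2-TZVP, -43.9 kcal/mol at ωB97M-V/def2-TZVP; that is a shift of -3.3 kcal/mol. Within the class, over 238 counted steps, the same change of level shifts the reaction energy by -2.9 kcal/mol in the median, by -3.4 kcal/mol to -2.3 kcal/mol in eight of ten; among those counted, this step lies inside that span. For a further step in this class, take 2.9 kcal/mol off its reaction energy at M06-2X/def2-TZVP to estimate the one at ωB97M-V/def2-TZVP, usually to within 0.6 kcal/mol, that span's farthest reach from its median; it is the shift's spread that the margin measures: how near either level comes to the true value is another matter. This step by the rule: -40.6 kcal/mol less 2.9 kcal/mol comes to -43.5 kcal/mol, where ωB97M-V/def2-TZVP gives -43.9 kcal/mol, 0.4 kcal/mol away, inside the margin.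

How often such an estimate holds was counted on some computed cases of the class; for further cases it may hold less often.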